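In the reaction `CO[C:7]1=[CH:3][CH2:9][S:6](=O)(=O)[CH2:4]1>>CO[C:7]([CH:3]=[CH2:9])=[CH2:4].O=[S:6]=O`, a methoxy group sits on C7, one of the two carbons of the ring double bond, and it is the one group other than hydrogen on any ring carbon. The other alkene carbon, C3, carries one hydrogen. Beside these two stand the methylene carbons C4 and C9, and each of them is bonded to the sulfur atom S6, which bears two oxo groups. C4 lies between S6 and C7, the carbon with the methoxy group; C9 lies between S6 and C3. The reactant `CO[C:7]1=[CH:3][CH2:9][S:6](=O)(=O)[CH2:4]1` is a five-membered ring of four carbons and one sulfur. The step drawn here, read from left to right, is a cheletropic loss of sulfur dioxide from a 3-sulfolene to a diene. Two bonds break in this step, C9-S6 and C4-S6, and each joins sulfur to a methylene carbon. The two are different as drawn: C4 is attached to the carbon bearing the methoxy group, C9 to the carbon bearing hydrogen. S6 leaves with its two oxo groups and with both sulfur-oxygen bonds in place, as `O=[S:6]=O`, sulfur dioxide, a molecule with no bond to carbon. What stays behind is the open chain C4, C7, C3, C9. Its three carbon-carbon links are all present in the ring already, so no new bond between two atoms forms anywhere in the step. What changes along the chain is the order of those links. C7-C4 rises to a double bond, and C9-C3 rises to a double bond. C3-C7 drops to a single bond, so the double bond of the ring gives way to two double bonds at the ends of the chain. No hydrogen moves: C4 and C9 keep two hydrogens each and C3 keeps its one. The methoxy group stays on C7, and its carbon-oxygen bonds are untouched. The product `[CH2:9]=[CH:3][C:7](=[CH2:4])OC` is therefore a diene with methylene ends at C4 and C9, with C7 and C3 as its inner carbons and the methoxy group on the inner carbon C7. Energies are electronic, at B3LYP-D3(BJ)/def2-SVP in the gas phase, counted from the minimum at the reactant end of the path; how far a bond has come means the share made of its change in Wiberg bond order between the path's two ends. 16.7 kcal/mol up to the saddle point, -4.7 kcal/mol from end to end of the path. At the saddle point C9-S6 measures 2.38 Å (bond order 0.32) and C4-S6 measures 2.08 Å (bond order 0.50). At the saddle point the two breaking bonds have come 47% of their way on the mean; its class, 408 steps computed alike, has a median of 54%, with eight of ten from 50% to 58%: this step lies under the lower end of that span. Cut in two at their median reaction energy, +1.1 kcal/mol, these steps stand so: the half with the lower reaction energies has its saddle points at a median of 54%, the other half at 55%: within a point of each other: in this class the two halves do not part; this step is of the half with the lower reaction energies. Beside two other classes computed alike, from the most downhill on, each with its median reaction energy and the median of how far the bonds have come at its saddle points: 67 steps of the kind an allylboration of an aldehyde: -36.4 kcal/mol, 38%; 43 steps of the kind a 4 pi electrocyclic ring closure of a pentadienyl cation: -19.5 kcal/mol, 29%; this step's own class, 408 steps: +1.1 kcal/mol, 54%. A next step of this step's class has 4 points to allow for around the class's median: eight of ten or more of its steps keep within that. Oxidised sulfur needs a larger basis than def2-SVP. B3LYP-D3(BJ)/def2-SVP puts this step's barrier too low: on the same geometries ωB97M-V/def2-TZVP gives 30.3 kcal/mol. For steps of this kind ωB97M-V/def2-TZVP puts the reaction energy about 13 kcal/mol higher than B3LYP-D3(BJ)/def2-SVP does, which would make it about +8 kcal/mol for this step. In electronic energy the step is therefore uphill, not downhill. At ωB97M-V/def2-TZVP the median reaction energy for this step's class would be about +14 kcal/mol in place of +1.1 kcal/mol.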